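`Cl[C:3]#[N+:2][O-:1].CS[CH:9]=[CH2:6]>>CS[C@H:9]1[C:3](Cl)=[N:2][O:1][CH2:6]1`

`CC[C:3]#[N+:2][O-:1].CS[CH:9]=[CH2:6]>>CC[C:3]1=[N:2][O:1][CH2:6][C@@H:9]1SC`

Each of the two reactions drawn here, read from left to right, is a 1,3-dipolar cycloaddition of a nitrile oxide to an alkene.

Single change: the group on C3, a chlorine atom in the chloro member, an ethyl group in the ethyl member. That group sits directly on a reacting atom, one that gains a bond. Everything else is shared. Each nitrile oxide has C3 triple-bonded to N2 and N2 bonded to O1, with a positive formal charge on N2 and a negative one on O1. The alkene is methyl vinyl sulfide: C9 carries the methylthio group, C6 is the methylene end. New bonds: C3-C9 and O1-C6 form. C3-N2 drops to a double bond, C9-C6 drops to a single bond, and no bond breaks as drawn. Products: neutral isoxazolines, five-membered rings of O1, N2, C3, C9 and C6. In them C3 still bears its chlorine or ethyl group, C9 bears the methylthio group and one hydrogen, and C6 is a ring methylene bonded to O1.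

No lower barrier is named where the two lie within 1.0 kcal/mol; the zero of both barriers is the separated molecules; the kind of energy and the medium stay the same throughout: electronic energy, in the gas phase; no structure is optimised anew for either level: the geometries are those of B3LYP-D3(BJ)/def2-SVP.

The chloro member comes to a barrier of 15.2 kcal/mol at M06-2X/def2-TZVP, the ethyl member to one of 19.3 kcal/mol: the two lie 4.1 kcal/mol apart, and the chloro member has the lower barrier.

For the chloro member the barrier at ωB97M-V/def2-TZVP is 11.9 kcal/mol, for the ethyl member it is 16.0 kcal/mol; the chloro member's is the lower by 4.1 kcal/mol.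

With the change of level the chloro member's barrier moves by -3.3 kcal/mol and the ethyl member's by -3.3 kcal/mol; the gap, the ethyl member's barrier less the chloro member's, stays at +4.1 kcal/mol: no move, to the tenth.

Across 865 counted pairs of 961 reactions in this class, barriers move by 3.1 kcal/mol in the median, gaps by 0.2 kcal/mol, each taken without its sign; in eight of ten pairs the gap moves by 0.6 kcal/mol at most; among the 479 pairs with a called gap at M06-2X/def2-TZVP the order is the same at ωB97M-V/def2-TZVP for 462, the other way round for none and too close to call for 17; the count holds this pair too.

Where a further pair of the class comes in, the gap at M06-2X/def2-TZVP stands for the gap at ωB97M-V/def2-TZVP, give or take 0.6 kcal/mol in eight cases of ten; the barriers themselves move at least twice as far: 3.1 kcal/mol in the median against 0.2 kcal/mol; how true either level is lies outside these numbers.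

Here the gap moves by 0.0 kcal/mol and so lies within the 0.6 kcal/mol that eight of ten keep; the pair's order holds: the chloro member has the lower barrier at M06-2X/def2-TZVP and at ωB97M-V/def2-TZVP.

How often such an estimate holds was counted on some computed cases of the class; for further cases it may hold less often.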